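For the step `O=C1CC[N+:7](=[CH2:6])[N-:5]1.C[C:3]#[C:2]C1CCC1>>C[C:3]1=[C:2](C2CCC2)[N:5]2C(=O)CC[N:7]2[CH2:6]1`, what does a change in the level of theory do to the barrier?

Two bonds have to be made, C6-C3 and N5-C2, and no bond breaks as drawn. In `[CH2:6]=[N+:7]1CCC(=O)[N-:5]1`, C6 is the methylene carbon on the positively charged N7, and N5 is the negatively charged nitrogen, joined to N7 and to the carbonyl carbon of the five-membered ring. In `C[C:3]#[C:2]C1CCC1`, C3 carries the methyl group and C2 the cyclobutyl ring. C6-N7 is drawn double on the left and drops to a single bond. C3-C2 is drawn triple on the left and double on the right. The product `CC1=C(C2CCC2)N2C(=O)CCN2C1` carries no formal charge, and two five-membered rings share its two nitrogen atoms. The step drawn here, read from left to right, is a 1,3-dipolar cycloaddition of an azomethine imine to an alkyne.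

The saddle point and the minima on both sides were optimised at B3LYP-D3(BJ)/def2-SVP in gas phase, and every other level is a single point on those structures. How high is the barrier at the level of the structures? What does each further level do to that number? And what becomes of the reaction energy?

One convention comes first: what follows is electronic energy at B3LYP-D3(BJ)/def2-SVP in the gas phase, with each barrier counted from the separated molecules, wherever nothing else is named.

Taking the levels one functional after another, from B3LYP-D3(BJ)/def2-SVP to B3LYP/6-31G(d)//B3LYP-D3(BJ)/def2-SVP the barrier, counted from the separated molecules, rises by 8.7 kcal/mol; both barriers are in electronic energy in the gas phase. Two levels then share one functional and differ in basis set. With the first of this pair, from B3LYP-D3(BJ)/def2-SVP to M06-2X/6-311+G(d,p)//B3LYP-D3(BJ)/def2-SVP the barrier, counted from the separated molecules, rises by 4.1 kcal/mol; both barriers are in electronic energy in the gas phase. With its partner, from B3LYP-D3(BJ)/def2-SVP to M06-2X/def2-TZVP//B3LYP-D3(BJ)/def2-SVP the barrier, counted from the separated molecules, rises by 6.5 kcal/mol; both barriers are in electronic energy in the gas phase. The last two levels form a pair of the same kind. For the first of them, from B3LYP-D3(BJ)/def2-SVP to ωB97X-D/def2-SVP//B3LYP-D3(BJ)/def2-SVP the barrier, counted from the separated molecules, rises by 2.5 kcal/mol; both barriers are in electronic energy in the gas phase. For the second, from B3LYP-D3(BJ)/def2-SVP to ωB97X-D/def2-TZVP//B3LYP-D3(BJ)/def2-SVP the barrier, counted from the separated molecules, rises by 6.9 kcal/mol; both barriers are in electronic energy in the gas phase.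

Now the barriers themselves, with the level of the structures at the head of the line. For the passage of these two partners through the saddle point, one set of structures, the saddle point and the minima on both sides as optimised at B3LYP-D3(BJ)/def2-SVP, gives a barrier in electronic energy above the separated molecules in the gas phase of 5.3 kcal/mol at B3LYP-D3(BJ)/def2-SVP, 14.0 kcal/mol at B3LYP/6-31G(d), 9.4 kcal/mol at M06-2X/6-311+G(d,p), 11.8 kcal/mol at M06-2X/def2-TZVP, 7.8 kcal/mol at ωB97X-D/def2-SVP and 12.2 kcal/mol at ωB97X-D/def2-TZVP.

Now the reaction energies, in the same order of levels. The level of the structures places the step at a reaction energy that comes to -59.2 kcal/mol in electronic energy between the separate, relaxed molecules of the two sides at B3LYP-D3(BJ)/def2-SVP in the gas phase. Next in line stands a reaction energy that comes to -48.5 kcal/mol in electronic energy between the separate, relaxed molecules of the two sides at B3LYP/6-31G(d)//B3LYP-D3(BJ)/def2-SVP in the gas phase. The first pair of levels sharing a functional opens with a reaction energy that comes to -56.0 kcal/mol in electronic energy between the separate, relaxed molecules of the two sides at M06-2X/6-311+G(d,p)//B3LYP-D3(BJ)/def2-SVP in the gas phase. Its partner comes to the product with a reaction energy that comes to -53.6 kcal/mol in electronic energy between the separate, relaxed molecules of the two sides at M06-2X/def2-TZVP//B3LYP-D3(BJ)/def2-SVP in the gas phase. The last pair begins with a reaction energy that comes to -66.3 kcal/mol in electronic energy between the separate, relaxed molecules of the two sides at ωB97X-D/def2-SVP//B3LYP-D3(BJ)/def2-SVP in the gas phase. The line closes on a reaction energy that comes to -56.9 kcal/mol in electronic energy between the separate, relaxed molecules of the two sides at ωB97X-D/def2-TZVP//B3LYP-D3(BJ)/def2-SVP in the gas phase.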